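The bonds to make in `Cl/[CH:4]=[CH:3]\[CH:5]=[CH2:8].C[C:1]#[C:2]C#N>>C[C:1]1=[C:2](C#N)[CH2:8][CH:5]=[CH:3][C@@H:4]1Cl` are C8-C2 and C4-C1. Two bonds form, and every pair of atoms joined on the left stays joined on the right. C8-C5 drops to a single bond, and so does C3-C4. C5-C3 rises to a double bond, while C2-C1 goes from a triple to a double bond. The six ring atoms of the product are C1, C2, C8, C5, C3 and C4. The chlorine stays on C4, the methyl group on C1 and the cyano group on C2, and C8 ends up as a ring methylene. As drawn, from left to right, this step is a Diels-Alder reaction with an alkyne as the dienophile.

Before I plan around a barrier for this step, I want to know what kind of number I am reading. How high is the saddle point? From where is the climb counted? How much does the figure move when the method changes and the structures stay put?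

To fix the terms, here the level is ωB97M-V/def2-TZVP//B3LYP-D3(BJ)/def2-SVP in the gas phase, energies are told in electronic energy and a barrier is measured from the separated molecules, save where something else is named. The step has a barrier of 28.9 kcal/mol in electronic energy above the separated molecules at ωB97M-V/def2-TZVP//B3LYP-D3(BJ)/def2-SVP in the gas phase.

Two molecules that meet do pass through a complex, and here the reactant end of the path is that complex of the two partners. It gives a second place to start the count. The same saddle point also carries a barrier of 29.2 kcal/mol in electronic energy above the complex of the two partners at ωB97M-V/def2-TZVP//B3LYP-D3(BJ)/def2-SVP in the gas phase. The top of the climb is one structure in both figures, and the zero is what differs. How far apart do the two zeros lie on the method that produced the geometries? Counted from the complex of the two partners the barrier in electronic energy at B3LYP-D3(BJ)/def2-SVP in the gas phase is 2.5 kcal/mol higher than counted from the separated molecules. The depth of the complex is no sharp number here: in a double-zeta basis close partners borrow each other's basis functions, and that lowers both the complex and the transition state by a few kcal/mol against the separated molecules.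

Now I leave the zero alone and turn to the method. What does each one make of the same atoms in the same places? With the saddle point and the minima on both sides kept as optimised at B3LYP-D3(BJ)/def2-SVP, the barrier in electronic energy above the separated molecules in the gas phase comes to 23.1 kcal/mol at B3LYP-D3(BJ)/def2-SVP, 32.5 kcal/mol at B3LYP/6-31G(d), 25.9 kcal/mol at B3LYP-D3(BJ)/def2-TZVP, 24.2 kcal/mol at PBE0-D3(BJ)/def2-TZVP and 28.9 kcal/mol at ωB97M-V/def2-TZVP. Each of these can be read against the figure from the geometry's own method. Take the entry with the plainest basis first: from B3LYP-D3(BJ)/def2-SVP to B3LYP/6-31G(d)//B3LYP-D3(BJ)/def2-SVP the barrier, counted from the separated molecules, rises by 9.4 kcal/mol (this shift includes the effect of dropping the dispersion correction); both barriers are in electronic energy in the gas phase. The second comparison is this: from B3LYP-D3(BJ)/def2-SVP to B3LYP-D3(BJ)/def2-TZVP//B3LYP-D3(BJ)/def2-SVP the barrier, counted from the separated molecules, rises by 2.8 kcal/mol; both barriers are in electronic energy in the gas phase.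

That leaves the other end of the path, the ring with its new bonds in place. Where does the step lead? The step has a -63.0 kcal/mol reaction energy in electronic energy between the minima at the two ends of the path at ωB97M-V/def2-TZVP//B3LYP-D3(BJ)/def2-SVP in the gas phase. It also has a -59.8 kcal/mol reaction energy in electronic energy between the minima at the two ends of the path at B3LYP-D3(BJ)/def2-SVP in the gas phase.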